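Let us begin with what the forecaster could see, and what it could not. It had the two drawn structures, `CC(C)(C)C(=O)C(O)O` on the left and `CC(C)(C)C(O)C(=O)O` on the right, the list of bonds that change, and the method and medium. It had no energy, no length, no bond order. We put the labelled reaction on the board: `CC(C)(C)[C:9](=[O:5])[CH:7](O)[OH:6]>>CC(C)(C)[CH:9]([OH:5])[C:7](O)=[O:6]`.

What can we read off the drawing ourselves? C9 is the ketone carbon; it carries the tert-butyl group and O5. Next to it sits C7, which carries two hydroxyl groups and H7. One of these hydroxyl groups is O6 with H6. In the product the former H7 stands on C9 and the former H6 stands on O5. C7-H7 breaks and C9-H7 forms. O6-H6 breaks and O5-H6 forms. C7-O6 rises to a double bond, and C9-O5 drops to a single bond. At the transition state the reacting atoms form a ring of six atoms.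

Now the forecast. The forecaster reasoned that H7 would cross as a hydride while H6 would cross as a proton in the same motion. It thought the two hydroxyl groups on C7 should push electron density into the breaking bond to H7 and help it leave. It argued that the tert-butyl group should make C9 a poorer partner for the hydride, so the barrier should go up somewhat. The forecaster judged that a neutral shift of this kind should be costly because the hydride would pass through a bent geometry with charge separation and with no surrounding medium to soften it. The forecaster assumed a product much more stable than the reactant, so the transition state should not come late. It expected the proton to move nearly in pace with the hydride, so that H6 would sit roughly midway between the two oxygens, and it guessed the forming bond would be slightly the shorter. Overall it expected a central transition state.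

We turn to the optimised saddle point, and we start with the proton. At the reactant end we have O6-H6 measuring 0.98 Å at the reactant end of the path. The saddle point shows O6-H6 measuring 1.59 Å at the transition state. On this breaking bond, the forecast of 1.25 Å for O6-H6 came out 0.34 Å too short. The other side of the proton is O5, where the structure has O5-H6 measuring 1.05 Å, against O5-H6 measuring 0.97 Å at the product end of the path. The blind forecast of 1.18 Å for O5-H6 at the transition state came out 0.13 Å too long, which counts as a hit.

Then the hydride. The same geometry has C7-H7 measuring 1.30 Å and C9-H7 measuring 1.66 Å. The mode that carries the molecule across has a single imaginary frequency of 893i cm-1. Which stretches does it hold? Of the stretching of the four forming and breaking bonds in the imaginary mode, C9-H7 makes up 44%, and of the stretching of the four forming and breaking bonds in the imaginary mode, O5-H6 makes up 6%.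

How far has each bond come? A word on terms before we go on: by bond order is meant the Wiberg bond order in the IAO basis, by charge the IAO charge, at B3LYP-D3(BJ)/def2-SVP. For the proton pair, O6-H6 stands at 79% of its change in bond order at the transition state, and O5-H6 stands at 77% of its change in bond order. For the hydride pair, C7-H7 stands at 40% of its change in bond order, and C9-H7 stands at 28% of its change in bond order. Across the two pairs, at the transition state, C7-H7 is less advanced than O6-H6, and at the transition state, O5-H6 is further along than C9-H7. The proton is thus further ahead of the hydride than in the forecast, which had the two moving nearly in pace. We also note a synchronicity of 0.74 at the transition state. The two carbon-oxygen bonds of the ring come out as C7-O6 with a bond order of 1.33 at the transition state and C9-O5 with a bond order of 1.34. For the mean, the four forming and breaking bonds have made 56% of their change in bond order on average. Where that puts the saddle point on the path: the blind forecast that the transition state would be central holds: the saddle point is central.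

The charges on the migrating hydrogens are worth a glance. We find H7 with a charge of 0.12 e at the reactant end of the path and H7 with a charge of 0.07 e at the transition state. For the proton there is H6 with a charge of 0.34 e at the reactant end of the path and H6 with a charge of 0.35 e at the transition state.

What remains is the energy, and here we need a convention: energies are given in electronic energy at M06-2X/def2-TZVP//B3LYP-D3(BJ)/def2-SVP in the gas phase, unless something else is named, and a barrier is counted from the minimum at the reactant end of the path. Between the two ends the calculation gives a reaction energy in electronic energy between the minima at the two ends of the path at M06-2X/def2-TZVP//B3LYP-D3(BJ)/def2-SVP in the gas phase that comes to -15.1 kcal/mol. The climb to the saddle point is a barrier in electronic energy above the minimum at the reactant end of the path at M06-2X/def2-TZVP//B3LYP-D3(BJ)/def2-SVP in the gas phase that comes to 43.1 kcal/mol. The blind forecast of 38.0 kcal/mol for the barrier in electronic energy above the minimum at the reactant end of the path at M06-2X/def2-TZVP//B3LYP-D3(BJ)/def2-SVP in the gas phase came out 5.1 kcal/mol too low.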